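`C1CC1[N+:1](=[CH2:6])[O-:2].NC(=O)[CH:7]=[CH2:3]`

At the saddle point the reacting atoms C6, N1, O2, C7 and C3 form a ring of five atoms, and all the bonding changes of this step take place within it. The two reactants are `C1CC1[N+:1](=[CH2:6])[O-:2]`, in which N1 carries a cyclopropyl group, a formal positive charge, the methylene carbon C6 by a double bond and the negatively charged O2, and `NC(=O)[CH:7]=[CH2:3]`, in which C7 bears the primary amide group and C3 is the terminal methylene carbon. The product `NC(=O)[C@H:7]1[O:2][N:1](C2CC2)[CH2:6][CH2:3]1` shows what has to happen. C6-C3 forms and O2-C7 forms, two new bonds in the same step. C6-N1 drops to a single bond, and C3-C7 drops to a single bond. The formal charges on N1 and O2 are gone in the product, and C7 has become a stereocentre next to O2. The approach is endo, with the amide partner s-cis.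

The saddle point and the minima on both sides were optimised at B3LYP-D3(BJ)/def2-SVP in the gas phase; every other level is a single point on those geometries. What does a change of level do to the barrier of this one step, in which direction, and by how much? For what comes next, energies are given in electronic energy at B3LYP-D3(BJ)/def2-SVP in the gas phase, unless something else is named, and a barrier is counted from the separated molecules.

The shifts are taken from the geometry's own level, beginning with the level of the same functional name. In the calculation, going from B3LYP-D3(BJ)/def2-SVP to B3LYP/6-31G(d)//B3LYP-D3(BJ)/def2-SVP, in electronic energy in the gas phase, raises the barrier, counted from the separated molecules, by 7.4 kcal/mol (this shift includes the effect of dropping the dispersion correction). With the next name in turn, going from B3LYP-D3(BJ)/def2-SVP to PBE0-D3(BJ)/def2-SVP//B3LYP-D3(BJ)/def2-SVP, in electronic energy in the gas phase, lowers the barrier, counted from the separated molecules, by 1.3 kcal/mol. For the remaining level, going from B3LYP-D3(BJ)/def2-SVP to ωB97X-D/6-311+G(d,p)//B3LYP-D3(BJ)/def2-SVP, in electronic energy in the gas phase, raises the barrier, counted from the separated molecules, by 5.1 kcal/mol.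

How high, then, does the saddle point stand at each of the four levels? Computed on these structures, the barrier in electronic energy above the separated molecules in the gas phase, always with the saddle point and the minima on both sides as optimised at B3LYP-D3(BJ)/def2-SVP, comes to 4.6 kcal/mol at B3LYP-D3(BJ)/def2-SVP, 12.0 kcal/mol at B3LYP/6-31G(d), 3.3 kcal/mol at PBE0-D3(BJ)/def2-SVP and 9.7 kcal/mol at ωB97X-D/6-311+G(d,p).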